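I read the structures. Two ketenes stand side by side, `C[C:10](=[O:5])[C:9](=[C:7]=[O:4])C1CCCC1` and `COC(OC)[C:9](=[C:7]=[O:4])[C:10](C)=[O:5]`, and each meets the alkyne `[CH:3]#[C:8]C`. Each ketene has an acetyl group on C9, with O5 as the acetyl oxygen on C10. On the other side of C9 stands the ketene carbon C7. In the alkyne, C3 is the end that carries hydrogen, and C8 carries the methyl group.

One thing differs: the group on C9. In one member it is cyclopentyl, a five-membered carbon ring bonded to C9 through one ring carbon. In the other it is dimethoxymethyl, a single carbon bonded to C9 and carrying two methoxy groups.

Now the reacting atoms. Two bonds form: C7-C8 and O5-C3. The product `C[c:10]1[o:5][cH:3][c:8](C)[c:7](=[O:4])[c:9]1C1CCCC1` has a six-membered ring. C9 takes no new bond of its own. The varied group therefore sits next to C7, an atom that gains a bond, and also next to C10, whose oxygen O5 gains the other one.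

So I have three questions. What does the change of group do to the barrier? Does the new bond at C7 look different between the members? Does the new bond at O5?

I take the barrier now, and I fix the convention with it: barriers are counted from the separated molecules; unless something else is named they are given in electronic energy, in the gas phase, at ωB97M-V/def2-TZVP//B3LYP-D3(BJ)/def2-SVP. Going from the dimethoxymethyl member to the cyclopentyl member raises the barrier in electronic energy above the separated molecules at ωB97M-V/def2-TZVP//B3LYP-D3(BJ)/def2-SVP in the gas phase by 1.4 kcal/mol, from 25.5 kcal/mol to 26.9 kcal/mol.

Next I go to the transition state of each member, one bond at a time. The charges are IAO charges and the bond orders are of Wiberg's kind, in the IAO basis, at B3LYP-D3(BJ)/def2-SVP. C7 is the neighbour of C9 that takes a new bond. I start with C7-C8 and then go to O5-C3. How far has each come in the two members? What charges sit on the atoms of these bonds? The two members are about the same in the share of its change in bond order that O5-C3 has made, the share of its change in bond order that C7-C8 has made, the charge on O5, the charge on C7, the charge on C3 and the charge on C8, all at the transition state.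

I turn to the balance between the two bonds inside one member. At the transition state of the dimethoxymethyl member, O5-C3 is less advanced than C7-C8.

Where on the path do the saddle points sit? The transition state is early in both members.

Where does each step end? The reaction energy in electronic energy between the separate, relaxed molecules of the two sides at ωB97M-V/def2-TZVP//B3LYP-D3(BJ)/def2-SVP in the gas phase for the dimethoxymethyl member, -57.5 kcal/mol, and that for the cyclopentyl member, -57.1 kcal/mol, are about the same.

I close with the level that produced the geometries. The barrier in electronic energy above the separated molecules at B3LYP-D3(BJ)/def2-SVP in the gas phase for the cyclopentyl member, 20.1 kcal/mol, is higher than that for the dimethoxymethyl member, 17.9 kcal/mol.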